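What exactly changes between the two sides of this step? Take the drawing first, with the groups at its reacting atoms in view: `CC(=O)[C:3]1=[CH:7][C@H:8]2[CH:10]=[C:1](C)[C@@H:6]1[O:9][C:11]2=O>>CC(=O)[c:3]1[cH:6][c:1](C)[cH:10][cH:8][cH:7]1.O=[C:11]=[O:9]`. The step drawn here, read from left to right, is a retro-Diels-Alder loss of carbon dioxide from the bicyclic adduct of a 2-pyrone and an alkyne. The left side is one molecule, a bicycle built on a six-membered carbon ring of C3, C7, C8, C10, C1 and C6. C6 and C8 are its bridgeheads, each carrying one hydrogen, and a bridge of O9 and C11 spans them: O9 is bonded to C6, C11 to C8, and C11 also carries a carbonyl oxygen. Next to C6 stand the ring's two substituents: the acetyl group on C3 and a methyl group on C1. C3 is double-bonded to C7, and C1 to C10. The right side holds two molecules: a benzene ring carrying the acetyl and methyl groups with C6 between them, and carbon dioxide, made of C11, O9 and the carbonyl oxygen. Two bonds break, C8-C11 and C6-O9. No pair of atoms unbonded on the left is bonded on the right. O9-C11 rises to a double bond. C8-C10, C8-C7, C1-C6 and C6-C3, single on the left, gain double-bond character as bonds of the benzene ring, and C10-C1 and C7-C3, double on the left, are bonds of that same ring. Each reaction energy is taken between the separate, relaxed molecules of the two sides; electronic energies in the gas phase are used throughout; both levels are run on one set of geometries, from B3LYP-D3(BJ)/def2-SVP. This step's reaction energy is -43.4 kcal/mol at M06-2X/def2-TZVP and -41.0 kcal/mol at ωB97M-V/def2-TZVP; that is a shift of +2.4 kcal/mol. For this class (367 counted steps), the shift has a median of +2.7 kcal/mol, eight of ten from +2.4 kcal/mol to +3.2 kcal/mol; this step, one of those counted, lies at the lower end of that span. As to a further step of the class, the estimate of the reaction energy at ωB97M-V/def2-TZVP is the value at M06-2X/def2-TZVP plus 2.7 kcal/mol, allowing 0.5 kcal/mol (how far the span above reaches from its median); what the margin covers is the shift's spread among the counted steps, not the error of either level. Worked on this step, -43.4 kcal/mol plus 2.7 kcal/mol makes -40.7 kcal/mol; at ωB97M-V/def2-TZVP the calculation gives -41.0 kcal/mol; 0.3 kcal/mol apart, inside the margin.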